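`[CH:7]#[N+:8][S-:1].CS[CH:9]=[CH2:5]>>CS[C@H:9]1[CH:7]=[N:8][S:1][CH2:5]1`

`CC[C:7]#[N+:8][S-:1].CS[CH:9]=[CH2:5]>>CC[C:7]1=[N:8][S:1][CH2:5][C@@H:9]1SC`

The two reactions shown share their class: either one, taken from left to right as drawn, is a 1,3-dipolar cycloaddition of a nitrile sulfide to an alkene.

The hydrogen member and the ethyl member put the same alkene on the left-hand side, its double bond between C9 and C5 and a methylthio group on C9. Beside it stands a nitrile sulfide, a chain of C7, N8 and S1 with a triple bond between C7 and N8. The right-hand side of each reaction is one molecule with a five-membered ring. That ring runs S1, N8, C7, C9, C5 and back to S1. It has two bonds that the left-hand side lacks: C7-C9 forms and S1-C5 forms. No bond is gone. C9-C5 drops to a single bond, and C7-N8 is drawn double on the right-hand side. The one group changed sits on C7, an atom whose bonds change, on both sides: a hydrogen in the hydrogen member, an ethyl group in the ethyl member.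

Structures are not part of the comparison: reactants and products are those optimised at B3LYP-D3(BJ)/def2-SVP for both levels; right-hand side less left-hand side, taken between the separate, relaxed molecules of the two sides: that is either member's reaction energy; which member has the lower, that is the more negative, reaction energy is said only for differences above 1.0 kcal/mol; only the level changes; the reaction energies stay electronic and in the gas phase.

Taken at B3LYP/def2-SVP, the reaction energy is -38.5 kcal/mol in the hydrogen member's case and -34.5 kcal/mol in the ethyl member's; the difference comes to 4.0 kcal/mol, and the lower value belongs to the hydrogen member.

At B3LYP-D3(BJ)/def2-SVP the hydrogen member shows a reaction energy of -46.0 kcal/mol, the ethyl member one of -44.4 kcal/mol: the hydrogen member is lower in reaction energy by 1.6 kcal/mol.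

The difference, the ethyl member's reaction energy less the hydrogen member's, is what a formal exchange would cost or give: the ethyl member's reaction forwards together with the hydrogen member's backwards.

As the level changes, the hydrogen member's reaction energy shifts by -7.5 kcal/mol, the ethyl member's by -9.9 kcal/mol; with its sign, the difference is +4.0 kcal/mol before and +1.6 kcal/mol after the change, 2.4 kcal/mol apart.

For this class the count runs over 1,131 pairs, which draw on 621 reactions: the median shift of a reaction energy is 10.1 kcal/mol in size, the median change of a difference 0.9 kcal/mol; eight in ten differences change by 1.9 kcal/mol or less; a lower member can be named at B3LYP/def2-SVP in 879 pairs: at B3LYP-D3(BJ)/def2-SVP the same member is lower in 792, the other in 6, and the call is too close in 81; that count includes this pair.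

If the pair is a new one of this class, take the difference at B3LYP-D3(BJ)/def2-SVP to be its value at B3LYP/def2-SVP: within 1.9 kcal/mol of that value eight times out of ten; the lower member stays the lower in 792 of 879 pairs that can be ranked; one reaction energy alone shifts by 10.1 kcal/mol in the median, at least double the 0.9 kcal/mol of a difference; the counts compare one setting with the other and give no verdict on either level.

The rule, applied to this pair, misses by 2.4 kcal/mol, outside the 1.9 kcal/mol allowed; and the hydrogen member keeps the lower reaction energy from B3LYP/def2-SVP to B3LYP-D3(BJ)/def2-SVP.

How often such an estimate holds was counted on some computed cases of the class; for further cases it may hold less often.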